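In `N#C[CH:5]=[CH2:2].FC(F)(F)[C:3](=[O:1])[O:10][OH:6]>>N#C[C@H:5]1[CH2:2][O:6]1.FC(F)(F)[C:3]([OH:1])=[O:10]` five bonds have to be made or broken: C2-O6, C5-O6 and H6-O1 form, while O6-H6 and O6-O10 break. As drawn, from left to right, this step is an epoxidation of an alkene by a peracid (the Prilezhaev reaction).

What are the two molecules that come in? One is the alkene `N#C[CH:5]=[CH2:2]`, a chain of three carbons and a nitrogen, with its carbon-carbon double bond between C5 and C2. The other is the peracid `FC(F)(F)[C:3](=[O:1])[O:10][OH:6]`, whose peroxide link runs from O10 to O6 and ends in H6.

What sits on the two alkene carbons? C2 is a methylene end and bears two hydrogens and nothing else. C5 bears one hydrogen and the cyano group, whose carbon is joined directly to C5. The alkene has this one substituent, and it stands on C5.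

What sits next to the peroxide link? O10 is joined to C3, the carbonyl carbon. C3 also holds O1 as its carbonyl oxygen and bears the trifluoromethyl group. O6 stands at the end of the chain and is joined only to O10 and H6. It is the oxygen that passes to the alkene.

What does the alkene become? The product `N#C[C@H]1CO1` is a three-membered ring of two carbons and one oxygen. Its labelled form, `N#C[C@H:5]1[CH2:2][O:6]1`, has O6 joined to both C2 and C5, and C2-C5 drops to a single bond. The cyano group stays on C5.

What does the peracid become? In the same step O6-H6 breaks and H6-O1 forms, and O6-O10 breaks as well. C3-O1 drops to a single bond and O10-C3 rises to a double bond. The second product is the carboxylic acid `FC(F)(F)[C:3]([OH:1])=[O:10]`, with the trifluoromethyl group still on C3. The two oxygens on C3 have changed places in function: O1 now carries the hydrogen, and O10 is now the carbonyl oxygen.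

That settles the structures. How far along its path does the saddle point of this step lie, and where does that place the step among its like?

At B3LYP-D3(BJ)/def2-SVP in the gas phase: electronic energies, counted from the complex of the two partners; a bond's progress is the share made of its change in Wiberg bond order between the path's two ends. This step's barrier is 21.1 kcal/mol and its reaction energy -52.5 kcal/mol. The saddle point has C2-O6 at 1.87 Å (bond order 0.43), C5-O6 at 2.26 Å (bond order 0.24), H6-O1 at 1.70 Å (bond order 0.13), O6-H6 at 1.01 Å (bond order 0.73) and O6-O10 at 1.81 Å (bond order 0.52). On the mean the several forming and breaking bonds have come 27% of their way at the saddle point; the 120 steps of its class computed alike show a median of 28%, eight of ten between 23% and 32%: this step lies inside that span. Up to a reaction energy of -52.6 kcal/mol, their median, these steps make up the more downhill half, with saddle points at a median of 27%; the other half at 29%: in this class the bonds have come less far at the saddle points of the more downhill steps; this step is of the less downhill half. Three classes, computed alike and ordered by their median reaction energies, each with that median and, behind it, the median of how far the bonds have come at its saddle points: this step's own class, 120 steps: -52.6 kcal/mol, 28%; 251 steps of the kind a [2+2] cycloaddition of two ketenes to a 4-alkylidene beta-lactone (the diketene type): -30.8 kcal/mol, 33%; 409 steps of the kind a retro-hetero-Diels-Alder loss of carbon dioxide from a 3,6-dihydro-2-pyranone to a diene: -0.4 kcal/mol, 53%.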